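`O=[C:4]1[C@H:7]2[CH:1]=[C:9](F)[C@@H:8]([O:11]1)[C:5](c1cccs1)=[CH:6]2>>O=[C:4]=[O:11].F[c:9]1[cH:1][cH:7][cH:6][c:5](-c2cccs2)[cH:8]1`

`O=[C:4]1[C@H:7]2[CH:1]=[C:9](Cl)[C@@H:8]([O:11]1)[C:5](c1cccs1)=[CH:6]2>>O=[C:4]=[O:11].Cl[c:9]1[cH:1][cH:7][cH:6][c:5](-c2cccs2)[cH:8]1`

The pair shown is made of two reactions of a single class: each time, from left to right as drawn, a retro-Diels-Alder loss of carbon dioxide from the bicyclic adduct of a 2-pyrone and an alkyne.

Common to the fluoro member and the chloro member: the left-hand side is one bicyclic lactone, bridgeheads C7 and C8 joined by three two-atom bridges (C1 and C9, C6 and C5, C4 and O11). C4 carries the carbonyl oxygen, C5 a thienyl group. The right-hand side is two molecules: carbon dioxide, made of C4, O11 and that carbonyl oxygen, and a benzene ring made of C1, C5, C6, C7, C8 and C9, thienyl group still on C5.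

Two bonds break: C7-C4 and C8-O11. Note for later: the drawing has no new bond between atoms that were unconnected on the left. O11-C4 rises to a double bond. In the six-membered carbon ring, C7-C1, C7-C6, C9-C8 and C8-C5 are single on the left and gain double-bond character. C1-C9 and C6-C5 are drawn double on the left and are ring bonds of the benzene ring on the right.

The one change is the halogen on C9: fluorine in the fluoro member, chlorine in the chloro member. On the left it sits on an alkene carbon, next to C8, the bridgehead whose bond to O11 breaks. On the right it sits on the ring at C9, between C8 and C1, with C8 separating it from C5.

Structures are not part of the comparison: reactants and products are those optimised at B3LYP-D3(BJ)/def2-SVP for both levels; the four reaction energies are electronic energies, computed for the gas phase; lower means more negative or less positive, and a lower member is named only where the two differ by more than 1.0 kcal/mol; one definition serves both members: right-hand side less left-hand side, taken between the separate, relaxed molecules of the two sides.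

Taken at M06-2X/def2-TZVP, the reaction energy is -48.9 kcal/mol in the fluoro member's case and -46.6 kcal/mol in the chloro member's; the fluoro member's reaction energy is the lower of the two, by 2.3 kcal/mol.

The fluoro member has a reaction energy of -46.5 kcal/mol at ωB97M-V/def2-TZVP, the chloro member one of -44.2 kcal/mol, so that the fluoro member lies 2.3 kcal/mol lower.

On paper, the chloro member's reaction forwards and the fluoro member's backwards add up to an exchange, whose energy is the chloro member's reaction energy less the fluoro member's.

The step from M06-2X/def2-TZVP to ωB97M-V/def2-TZVP changes the reaction energy of the fluoro member by +2.4 kcal/mol and that of the chloro member by +2.4 kcal/mol: the difference stays at +2.3 kcal/mol, the same to the tenth.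

From 247 reactions of this class 329 pairs were formed and counted: this change of level shifts a reaction energy by 2.7 kcal/mol and the difference within a pair by 0.2 kcal/mol, median sizes; in eight pairs out of ten the difference changes by at most 0.3 kcal/mol; a lower member is named at M06-2X/def2-TZVP in 245 pairs; at ωB97M-V/def2-TZVP that member stays lower in 231, gives way in none, and the call is too close in 14; this pair was itself counted for the class.

Looking ahead to the next pair of this class, the difference at M06-2X/def2-TZVP serves as the estimate at ωB97M-V/def2-TZVP, to within 0.3 kcal/mol eight times out of ten; the ranking is kept in 231 of 245 ranked pairs; for a single reaction energy the median shift is 2.7 kcal/mol: at least twice a difference's 0.2 kcal/mol; the counts compare one setting with the other and give no verdict on either level.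

In this pair the difference is the same to the tenth at both settings, within the rule's 0.3 kcal/mol; and the fluoro member keeps the lower reaction energy from M06-2X/def2-TZVP to ωB97M-V/def2-TZVP.

How often such an estimate holds was counted on some computed cases of the class; for further cases it may hold less often.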